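The bonds to be made and broken in `FC(F)(F)[C:5]1=[C:3](c2ncco2)[C@@H:4]2CC[C@H:6]1[C:1]2=[O:2]>>[O+:2]#[C-:1].FC(F)(F)[C:5]1=[CH:6]CC[CH:4]=[C:3]1c1ncco1` are C4-C1 and C6-C1, and both break; none forms. The reactant is a ketone: its carbonyl carbon C1, double-bonded to O2, has C4 and C6 as its two carbon neighbours, and each of these carries one hydrogen. A ring of six carbon atoms runs through the molecule, with one double bond in it. That double bond is C3-C5; C3 is joined to C4, C5 is joined to C6, and two methylene groups link C4 to C6 to complete the ring. C3 bears an oxazole ring, attached through the carbon that lies between its nitrogen and its oxygen, and C5 bears a trifluoromethyl group. Cut from the ring, C1 leaves with O2 as carbon monoxide, in which C1-O2 is drawn as a triple bond. In the remaining ring, C4-C3 rises to a double bond and C5-C6 rises to a double bond, while C3-C5 drops to a single bond. C4 and C6, each with its one hydrogen, are now doubly bonded ring carbons, and the new diene runs from C4 through C3 and C5 to C6.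

53 reactions that we have computed ourselves make up a card (a summary in numbers, counted over reactions of one class) of this reaction's class: each is, as drawn, a cheletropic loss of carbon monoxide from a cyclic ketone to a diene; these reactions all start from a norborn-2-en-7-one with hydrogen or a methoxy, methoxycarbonyl, methyl, phenyl or trifluoromethyl group on a double-bond carbon of the ring; each holds 14 to 20 non-hydrogen atoms in all. From member to member of the card the group on the other double-bond carbon changes. Electronic energies throughout, at ωB97M-V/def2-TZVP//B3LYP-D3(BJ)/def2-SVP in the gas phase; barriers are measured from the minimum at the reactant end of the path. With 37.9 kcal/mol as their median, eight of ten of the card's barriers fall between 36.0 kcal/mol and 39.9 kcal/mol. The card's test on itself: each member is left out in turn and given the median of the others; the mean absolute error is 1.2 kcal/mol, and 81% of the estimates lie within two kcal/mol. The other members' median gives this reaction 37.9 kcal/mol. Calculated, this reaction's barrier is 37.8 kcal/mol. This barrier lies inside the span in which eight of ten of the card's barriers lie. The estimate missed by 0.1 kcal/mol, too high; that is smaller than the card's mean error of 1.2 kcal/mol. Of the two breaking bonds the card counts, in each reaction, the shorter and the longer; at the saddle point, the shorter breaking bond (C4-C1 here) spans 2.03 Å to 2.10 Å over the card's middle eight tenths, is estimated at 2.07 Å and calculated at 2.04 Å; the longer breaking bond (C6-C1 here) spans 2.11 Å to 2.23 Å over the card's middle eight tenths, is estimated at 2.14 Å and calculated at 2.20 Å.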